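What has to happen in `CC(C)(C)/[C:9](=[CH:5]/[CH-:1][N+:4](C)=[CH2:10])[CH3:2]>>CC(C)(C)[C:9](/[CH:5]=[CH:1]\[N:4](C)[CH3:10])=[CH2:2]`, and how high is the barrier of this step?

The bonds to account for are these: H2-C2 breaks and H2-C10 forms. As drawn, from left to right, this step is a [1,6] shift of hydrogen from a methyl group, cis to the dipole on the far carbon of the vinyl group, to the methylene end of a vinyl azomethine ylide, giving an N-methyl-1-aminodiene.

Let us read the rest from the drawing, atom by atom. In the reactant, N4 carries the formal positive charge. It is double-bonded to the methylene carbon C10 and single-bonded to a methyl group and to C1, which carries the formal negative charge. C1 is joined to C5, and C5 is double-bonded to C9. C9 bears a tert-butyl group and the methyl carbon C2, which holds H2. In the same step, C2-C9 rises to a double bond, C9-C5 drops to a single bond, C5-C1 rises to a double bond and N4-C10 drops to a single bond. The product has no formal charges: C2 is now a terminal methylene carbon, C10 is a methyl carbon holding the former H2, and N4 is a neutral amine nitrogen.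

Counted from the reactant at its lowest located minimum: electronic energies, gas phase, geometries from B3LYP-D3(BJ)/def2-SVP throughout. -1.8 kcal/mol: by so much this step's barrier moves from B3LYP/def2-SVP, 7.4 kcal/mol, to B3LYP-D3(BJ)/def2-SVP, 5.6 kcal/mol. The moves of 127 steps computed alike in its class have the median -1.5 kcal/mol; eight of ten are found in the span from -2.2 kcal/mol to -0.2 kcal/mol: this step lies inside that span. On a next step computed alike the B3LYP/def2-SVP barrier and the class's median together estimate the barrier that B3LYP-D3(BJ)/def2-SVP would give, allowance 1.3 kcal/mol: eight of ten or more of the counted steps lay inside. The bare distance between this step's two barriers is 1.8 kcal/mol; with the median added the sum reads 5.9 kcal/mol and misses by 0.3 kcal/mol: within the allowance. This step is one of the 127 steps counted.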